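The reaction `O=[CH:1][CH:7](O)[C:4](=O)[OH:3]>>O=[C:4]=[CH:7]O.O=[CH:1][OH:3]` starts from `O=[CH:1][CH:7](O)[C:4](=O)[OH:3]`, in which C7 carries a hydroxyl group and a hydrogen and stands between two carbonyl carbons: C1 of a formyl group and C4 of a carboxylic acid group. What changes in this step is this: a carbon-oxygen bond forms, a carbon-carbon bond breaks, a carbon-oxygen bond breaks and a carbon-carbon single bond becomes a double bond; the class of this step holds steps that start from one molecule, taken from two public data sets and computed anew, that share one pattern of such changes with it. For the class it counts which bonds change and which of them share an atom, nothing else in the molecule; no member has more than 10 non-hydrogen atoms. The reactant is an open chain of three carbons. The acid carbon C4 carries a carbonyl oxygen and the hydroxyl oxygen O3, which bears a hydrogen; the formyl carbon C1 carries a carbonyl oxygen and a hydrogen. O3 is the atom that changes partner: C4-O3 breaks and C1-O3 forms. C7-C1 breaks, and the chain comes apart between the central carbon and the formyl carbon. C7-C4 rises to a double bond. At the saddle point the reacting atoms C1, C7, C4 and O3 form a ring of four atoms. One molecule gives two. In the ketene `O=[C:4]=[CH:7]O`, the new double bond joins C7, bearing its hydroxyl group and hydrogen, to C4, which bears only its carbonyl oxygen beyond that. In formic acid, `O=[CH:1][OH:3]`, C1 now bears O3 with its hydrogen. Both barriers are electronic energies in the gas phase, counted from the minimum at the reactant end of the path, on geometries from B3LYP-D3(BJ)/def2-SVP. -1.2 kcal/mol: by so much this step's barrier moves from M06-2X/def2-TZVP, 61.5 kcal/mol, to ωB97M-V/def2-TZVP, 60.3 kcal/mol. Among the 343 steps of its class computed alike the median move is -2.2 kcal/mol; between -3.1 kcal/mol and -0.5 kcal/mol lie eight of ten: this step lies inside that span. What carries over to a next step computed alike is the barrier at M06-2X/def2-TZVP plus the class's median, with an allowance of 1.7 kcal/mol, as an estimate of the barrier at ωB97M-V/def2-TZVP: of the steps counted, eight of ten or more bear that out. Taken as it is, this step's barrier at M06-2X/def2-TZVP misses the one at ωB97M-V/def2-TZVP by 1.2 kcal/mol; with the median added the sum reads 59.3 kcal/mol and misses by 1.0 kcal/mol: within the allowance. The 343 steps counted include this step.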